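Two bonds have to be exchanged in `CCC/[C:8](=[CH:2]/[N-:7][N+:4]#[C:9]C)[CH3:6]>>CCC[C:8](/[CH:2]=[N:7]\[N:4]=[CH:9]\C)=[CH2:6]`: H6-C6 breaks and H6-C9 forms. The hydrogen H6 starts on the carbon C6 of the methyl group attached to C8, and it ends on C9, which also bears a methyl group. The drawing demands further changes along the chain between these two carbons: C6-C8 rises to a double bond, C2-N7 rises to a double bond, C8-C2 drops to a single bond, and N4-C9 drops to a double bond. In the reactant, N4 carries a formal positive charge and N7 a formal negative charge; the product as drawn carries no formal charges. As drawn, from left to right, this step is a [1,6] shift of hydrogen from a methyl group, cis to the dipole on the far carbon of the vinyl group, to the nitrile carbon of an N-vinyl nitrile imine, giving an azine. This shift is one of two rival steps of this nitrile imine, and this calculation does not show it to beat the other, ring closure to a 4H-pyrazole.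

How high is the saddle point between these two structures? How does that figure move from one kind of energy to the next? And where does the path end? What follows is electronic energy at ωB97M-V/def2-TZVP on geometries from B3LYP-D3(BJ)/def2-SVP in the gas phase, with each barrier counted from the reactant at its lowest located minimum, wherever nothing else is named. The bare electronic energy opens the series, and the calculation assigns the saddle point a barrier of 26.7 kcal/mol in electronic energy above the reactant at its lowest located minimum at ωB97M-V/def2-TZVP//B3LYP-D3(BJ)/def2-SVP in the gas phase. Zero-point energy is the next term to enter, and the saddle point then carries a barrier of 24.1 kcal/mol in electronic energy with zero-point energy above the reactant at its lowest located minimum at ωB97M-V/def2-TZVP//B3LYP-D3(BJ)/def2-SVP in the gas phase. Alongside it, going from electronic energy to electronic energy with zero-point energy at B3LYP-D3(BJ)/def2-SVP in the gas phase lowers the barrier, counted from the reactant at its lowest located minimum, by 2.6 kcal/mol. Enthalpy comes next, with a barrier of 23.2 kcal/mol in enthalpy above the reactant at its lowest located minimum at ωB97M-V/def2-TZVP//B3LYP-D3(BJ)/def2-SVP in the gas phase. In the same comparison, going from electronic energy to enthalpy at B3LYP-D3(BJ)/def2-SVP in the gas phase lowers the barrier, counted from the reactant at its lowest located minimum, by 3.5 kcal/mol. The free energy brings a barrier of 26.0 kcal/mol in free energy (harmonic, 1 atm) above the reactant at its lowest located minimum at ωB97M-V/def2-TZVP//B3LYP-D3(BJ)/def2-SVP in the gas phase. Beside that value, going from electronic energy to free energy (harmonic, 1 atm) at B3LYP-D3(BJ)/def2-SVP in the gas phase moves the barrier, counted from the reactant at its lowest located minimum, by 0.7 kcal/mol: the two values count as about the same. The treatment of the low modes gives a barrier of 25.4 kcal/mol in free energy (low modes after Grimme, 1 atm) above the reactant at its lowest located minimum at ωB97M-V/def2-TZVP//B3LYP-D3(BJ)/def2-SVP in the gas phase. For this treatment too, going from electronic energy to free energy (low modes after Grimme, 1 atm) at B3LYP-D3(BJ)/def2-SVP in the gas phase lowers the barrier, counted from the reactant at its lowest located minimum, by 1.3 kcal/mol.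

The standard state of a free energy for a dissolved species is the reference concentration at which that species is counted, and it replaces the reference pressure used for a gas. On that footing the harmonic treatment gives a barrier of 26.0 kcal/mol in free energy (harmonic, 1 M) above the reactant at its lowest located minimum at ωB97M-V/def2-TZVP//B3LYP-D3(BJ)/def2-SVP in the gas phase. The treatment of the low modes gives a barrier of 25.4 kcal/mol in free energy (low modes after Grimme, 1 M) above the reactant at its lowest located minimum at ωB97M-V/def2-TZVP//B3LYP-D3(BJ)/def2-SVP in the gas phase.

The azine is where the step arrives. The path has a -23.1 kcal/mol reaction energy in electronic energy between the minima at the two ends of the path at B3LYP-D3(BJ)/def2-SVP in the gas phase. It also has a -29.6 kcal/mol reaction energy in electronic energy between the minima at the two ends of the path at ωB97M-V/def2-TZVP//B3LYP-D3(BJ)/def2-SVP in the gas phase.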